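I begin with what the forecaster could see. It saw the structures, the bonds that change, the level, the medium and what was asked. It saw no number of the calculation.

Here is the step as drawn: `CC(C)Cc1ccc(-c2c[c:1](nc(n2)N)[O-:4])cc1.[CH2:3](C=C)[Br:7]>>CC(Cc1ccc(cc1)-c1nc(n[c:1]([O:4][CH2:3]C=C)c1)N)C.[Br-:7]`.

The change drawn is a substitution of halide by an aryloxide.

I read the structures. The substrate carries O4 on the ring carbon C1, and O4 bears the negative charge. C3 is the methylene carbon of the allyl bromide, and it carries Br7. So O4-C3 forms and C3-Br7 breaks.

Now the forecaster's reasoning. The forecaster pictured O4 attacking C3 from the rear. It reasoned that electrostatic attraction would hold the anion against the allyl bromide. It argued that part of this attraction would be given up at the saddle point. The forecaster thought the delocalised charge on the oxygen would raise the barrier. It reasoned that the vinyl group would stabilise the transition state and that bromide would leave readily. The forecaster expected a clearly exothermic step. It inferred an early transition state from that. It expected C3-Br7 to be stretched only moderately. It expected O4-C3 to remain long. The forecaster guessed a value for the barrier and one for each of these two distances.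

I turn to the calculation.

Both energies and geometries were obtained with a neural network potential named OrbMol v2.

Barriers count from the partners' complex, in gas-phase electronic energy, if nothing else is said.

How high is the step? I commit to the energy first. The computation finds a 14.3 kcal/mol barrier. The blind guess of 10.0 kcal/mol for the barrier turned out 4.3 kcal/mol too low. The path began from one initial conformer.

Next comes the geometry of the saddle point. Bond orders (Wiberg) and charges come from GFN2-xTB.

What angle does C3 hold between O4 and Br7? The computed structure shows an angle O4-C3-Br7 of 166° in the transition structure.

I look at the oxygen's bond to the ring. Here I find a bond order of 1.38 for C1-O4 at the saddle.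

What about the charges of the two partners? The substrate has given up charge at the transition state, and the allyl bromide has taken up charge at the saddle point.

I take the breaking bond now. The computation shows C3-Br7 at 1.98 Å at the reactant end of the path. The saddle point shows a bond order of 0.47 for C3-Br7 at the saddle. Beside that stands C3-Br7 measuring 2.47 Å in the transition state. The forecast of 2.32 Å for C3-Br7 lay 0.15 Å too short.

The forming bond remains. In the computed structures I find O4-C3 of length 1.44 Å at the path's end. The saddle point shows a bond order of 0.30 for O4-C3 in the transition structure. Beside that stands O4-C3 measuring 2.06 Å at the transition state. The forecast of 2.05 Å for O4-C3 turned out 0.01 Å too short. The potential was trained to match ωB97M-V with def2-TZVPD.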